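A: Take the drawing as it stands: `C[C:6]#[N+:4][CH-:1]/[CH:3]=[C:7](/c1cccc(F)c1)[CH3:5]>>C/[CH:6]=[N:4]/[CH:1]=[CH:3]\[C:7](c1cccc(F)c1)=[CH2:5]`. C7 carries the fluorophenyl ring and the methyl carbon C5. C3 sits between C7 and C1, and each of C3 and C1 has one hydrogen. C1 bears the formal negative charge and N4, next to it, the formal positive charge. N4 is triply bonded to C6, which carries the other methyl group.

B: What, then, is this step?

A: As drawn, from left to right, this step is a [1,6] shift of hydrogen from a methyl group, cis to the dipole on the far carbon of the vinyl group, to the nitrile carbon of a C-vinyl nitrile ylide, giving a 2-azatriene.

B: Which bonds does the drawing make you account for?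

A: H5 moves from C5 to C6: H5-C6 forms and H5-C5 breaks. Along the chain, C5-C7 rises to a double bond, C3-C1 rises to a double bond, C7-C3 drops to a single bond and N4-C6 drops from a triple to a double bond.

B: The hydrogen has to cross between two carbons at opposite ends of that chain. How long are its two bonds on the way, and does it sit nearer one carbon?

A: The start has an H5-C5 distance of 1.10 Å at the reactant end of the path. The optimised saddle point has 1.44 Å for H5-C6 and 1.29 Å for H5-C5 at the transition state. The path closes with an H5-C6 distance of 1.11 Å at the product end of the path.

B: Lengths of two different bonds are hard to compare directly. Let us fix a measure: by bond order is meant the Wiberg bond order in the IAO basis, by charge the IAO charge, at B3LYP-D3(BJ)/def2-SVP. How far has each bond come?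

A: H5-C5 has made 43% of its change in bond order at the transition state, and H5-C6 has made 41% of its change in bond order. At the transition state, H5-C5 and H5-C6 are about equally far along. On average the two forming and breaking bonds stand at 42% of their change in bond order at the transition state.

B: Where does that place the saddle point, and does the path break into parts?

A: The transition state is central, with a synchronicity of 0.98 at the transition state. Along the path the bonds change in one stage.

B: What has the carbon chain done by then?

A: The saddle point shows C5-C7 with a bond order of 1.23 at the transition state, C3-C1 with a bond order of 1.35 and C7-C3 with a bond order of 1.45. Beside them stands N4-C1 with a bond order of 1.38.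

B: What charge does H5 carry across the gap?

A: The calculation places 0.13 e on H5 at the reactant end of the path, then 0.12 e on H5 at the transition state.

B: That leaves the energy. How high is the climb, and where does the step end?

A: For that, here the level is ωB97M-V/def2-TZVP//B3LYP-D3(BJ)/def2-SVP in the gas phase, energies are told in electronic energy and a barrier is measured from the minimum at the reactant end of the path, save where something else is named. The calculation arrives at a 12.0 kcal/mol barrier in electronic energy above the minimum at the reactant end of the path at ωB97M-V/def2-TZVP//B3LYP-D3(BJ)/def2-SVP in the gas phase. The step ends with a reaction energy of -24.4 kcal/mol in electronic energy between the minima at the two ends of the path at ωB97M-V/def2-TZVP//B3LYP-D3(BJ)/def2-SVP in the gas phase.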